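`C[C:3](C)(C)[C:7](=[O:2])[C:5](=O)NN`

Which bonds have to be made and broken, C3-C5, C3-C7, C7-C5 or C7-O2, in `C[C:3](C)(C)[C:7](=[O:2])[C:5](=O)NN>>[O+:2]#[C-:7].C[C:3](C)(C)[C:5](=O)NN`? This step is classed by the bonds that change in it: a carbon-carbon bond forms, two carbon-carbon bonds break and a carbon-oxygen double bond becomes a triple bond; the other members are steps that start from one molecule, taken from two public data sets and computed anew, that share this pattern. Membership goes by the changing bonds and by which of them share an atom, not by what else the molecule bears; the largest member has 10 non-hydrogen atoms.

What is the starting molecule? It is an open chain with two carbonyl carbons side by side. C7 is a ketone carbon: it carries O2 through a double bond and has two carbon neighbours, C3 on one side and C5 on the other. C3 is a quaternary carbon, the centre of a tert-butyl group, with three methyl groups beyond its bond to C7. C5 is the carbonyl carbon of a hydrazide: besides its bond to C7 it carries a doubly bonded oxygen and a nitrogen, and that nitrogen carries a terminal amino group.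

What has to happen at these atoms? C3-C7 breaks and C7-C5 breaks, and C7 loses both of its carbon neighbours. C3-C5 forms, a new bond between the two atoms that C7 held apart in the reactant. C7-O2 rises to a triple bond.

What comes out of the step? One molecule goes in and two come out. C7 and O2 make up carbon monoxide, drawn with a formal negative charge on C7 and a formal positive charge on O2, and O2 is now the sole neighbour of C7. The other product is a hydrazide in which C5 bears the tert-butyl group directly, through C3.

Which atoms make up the ring at the saddle point? C3, C5 and C7 form a ring of three there, and O2 lies outside it.

Both barriers are electronic energies in the gas phase, counted from the minimum at the reactant end of the path, on geometries from B3LYP-D3(BJ)/def2-SVP. This step's barrier is 79.0 kcal/mol at M06-2X/def2-TZVP and 80.4 kcal/mol at ωB97M-V/def2-TZVP: it moves by +1.4 kcal/mol. Eight of ten of the 37 steps of its class computed alike show a move between 0.0 kcal/mol and +2.0 kcal/mol, with a median of +1.3 kcal/mol: this step lies inside that span. For a next step computed alike expect the barrier at ωB97M-V/def2-TZVP within 1.3 kcal/mol of its barrier at M06-2X/def2-TZVP plus the class's median: the sum lay that near in eight of ten or more of the steps counted. This step's own barriers, 79.0 kcal/mol at M06-2X/def2-TZVP and 80.4 kcal/mol at ωB97M-V/def2-TZVP, differ by 1.4 kcal/mol; the class's median added gives a sum of 80.3 kcal/mol, 0.1 kcal/mol away: within the allowance. This step is itself among the 37 steps counted.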